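`CC(=O)[C:6](C)=[N+:7]=[N-:9].CC(C)[C:1]#[C:8]C`

The ring to keep your eye on has five atoms: C6, N7 and N9 come from one partner, C1 and C8 from the other. Here is the reaction as drawn: `CC(=O)[C:6](C)=[N+:7]=[N-:9].CC(C)[C:1]#[C:8]C>>CC(=O)[C@:6]1(C)[N:7]=[N:9][C:8](C)=[C:1]1C(C)C`. The step drawn here, read from left to right, is a 1,3-dipolar cycloaddition of a diazo compound to an alkyne.

Take the partners one at a time. In `CC(=O)[C:6](C)=[N+:7]=[N-:9]`, C6 carries a methyl group and an acetyl group, and it holds a chain of two nitrogens, N7 next to C6 and N9 at the end. N7 bears the formal plus charge and N9 the formal minus charge. In `C[C:8]#[C:1]C(C)C`, C1 and C8 are the two carbons of the triple bond; C1 carries an isopropyl group and C8 a methyl group. The two ends of the alkyne differ, and the drawing fixes which goes where: C6 joins C1, the carbon with the isopropyl group, and N9 joins C8, the carbon with the methyl group. Two bonds form, C6-C1 and N9-C8. C6-N7 drops to a single bond, and C1-C8 ends up as a double bond in the ring of `CC(=O)[C@:6]1(C)[N:7]=[N:9][C:8](C)=[C:1]1C(C)C`. C6 keeps its acetyl and methyl groups in that ring.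

The transition state has the s-trans shape: the non-reacting carbonyl group on C6 has its oxygen on the side of its bond to C6 away from the double bond C6-N7.

Now for what a drawing cannot tell me. For the energies that come next, here the level is B3LYP-D3(BJ)/def2-SVP in the gas phase, energies are told in electronic energy and a barrier is measured from the complex of the two partners, save where something else is named. By bond order is meant the Wiberg bond order in the IAO basis, by charge the IAO charge.

The pairs to look at are C6 with C1 and N9 with C8. In the calculation, the point at 1% of the stretch of the path in which the bonds change has an electronic energy at B3LYP-D3(BJ)/def2-SVP in the gas phase of 14.2 kcal/mol above the complex of the two partners, with 2.64 Å for C6-C1 (bond order 0.05), 2.55 Å for N9-C8 (0.06).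

Where does the transition state lie? 34% of the stretch of the path in which the bonds change lies before the transition state.

How far have the two forming bonds come there? At the transition state the two forming bonds stand, on average, at 28% of their change in bond order; under 40% counts as early and over 60% as late, so it is early; the per cent of the stretch measures something else, the place on the way. Along the path the bonds change in one stage.

How high is the transition state? The calculation gives a barrier that comes to 22.6 kcal/mol above the complex of the two partners, in electronic energy at B3LYP-D3(BJ)/def2-SVP in the gas phase. Beside it stands a barrier that comes to 24.5 kcal/mol above the complex of the two partners, in electronic energy at ωB97M-V/def2-TZVP//B3LYP-D3(BJ)/def2-SVP in the gas phase.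

Back to the pairs, C6 with C1 and N9 with C8. The point at 77% of the stretch of the path in which the bonds change has an electronic energy at B3LYP-D3(BJ)/def2-SVP in the gas phase of 4.4 kcal/mol below the complex of the two partners, with 1.82 Å for C6-C1 (bond order 0.79), 1.74 Å for N9-C8 (0.83).

The path goes on beyond the point at 77% of that stretch: the energy there is still 32.9 kcal/mol above the minimum at the product end of the path. Over the whole step the calculation finds a reaction energy that comes to -37.3 kcal/mol between the minima at the two ends of the path, in electronic energy at B3LYP-D3(BJ)/def2-SVP in the gas phase.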